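Take the bonds that have to be made and broken in this reaction, `C[C:4]([CH3:1])=[C:6](C)[N-:7][N+:5]#[C:10]c1cccc([N+](=O)[O-])c1>>C[C:4](=[CH2:1])/[C:6](C)=[N:7]\[N:5]=[CH:10]\c1cccc([N+](=O)[O-])c1`: H1-C10 forms and H1-C1 breaks. The step drawn here, read from left to right, is a [1,6] shift of hydrogen from a methyl group, cis to the dipole on the far carbon of the vinyl group, to the nitrile carbon of an N-vinyl nitrile imine, giving an azine. This shift is one of two rival steps of this nitrile imine, and this calculation does not show it to beat the other, ring closure to a 4H-pyrazole.

What do you see in the reactant? C1 is the carbon of a methyl group on C4, and H1 is one of its three hydrogens. C4 carries a second methyl group and is double-bonded to C6. C6 bears a methyl group of its own and is joined to N7. Where are the formal charges? N7 carries the negative one and its neighbour N5 the positive one. N5 is triple-bonded to C10, the carbon that receives the hydrogen. C10 holds a benzene ring with a nitro group meta to the point of attachment, and it has no hydrogen in the reactant.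

Where does H1 end up? H1 passes from C1 to C10, and in the product, `[CH2:1]=[C:4](C)/[C:6](C)=[N:7]\[N:5]=[CH:10]\c1cccc([N+](=O)[O-])c1`, C10 bears the former H1 beside its benzene ring. What becomes of the bonds between those two carbons? C1 is now a methylene end, as C1-C4 rises to a double bond. C4-C6 drops to a single bond. C6-N7 rises to a double bond. N5-C10, triple in the reactant, is drawn double in the product. The formal charges on N7 and N5 are gone from the drawing.

Every structure stays as optimised in the gas phase; a solvent model changes the energy alone; each barrier stands above the reactant at its lowest located minimum; barriers are told in electronic energy, at B3LYP-D3(BJ)/def2-SVP. This step's barrier is 22.8 kcal/mol in the gas phase and 22.6 kcal/mol in a conductor-like polarizable continuum model of toluene; that makes a shift of -0.2 kcal/mol. Across the 99 steps counted in this class, a median shift of -0.3 kcal/mol is found, and a span of -0.5 kcal/mol to -0.1 kcal/mol for eight of ten; this step, itself counted, lies within that span. With a further step of the class in view, take 0.3 kcal/mol off its barrier in the gas phase to estimate the one in the conductor-like model of toluene, plus or minus 0.2 kcal/mol, the span's greatest distance from the median; the margin tells how well the one medium's barrier can stand in for the other's, nothing on the continuum model's accuracy; at 0.2 kcal/mol the margin is over half of the median's 0.3 kcal/mol: the rule says which way the barrier shifts rather than how far. Taking this step as the case, 22.8 kcal/mol less 0.3 kcal/mol is 22.5 kcal/mol; in the conductor-like model of toluene the calculation finds 22.6 kcal/mol; the two lie 0.1 kcal/mol apart, inside the margin; without the 0.3 kcal/mol of the rule the gap is 0.2 kcal/mol.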